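`CC(=O)[C:9]1=[C:4](C)[N:6](C)[C:3](=[O:1])[C:7]1=[O:2]>>CC(=O)[C:9](/[C:4](C)=[N:6]/C)=[C:7]=[O:2].[C-:3]#[O+:1]`

`C[C:4]1=[C:9](C(F)(F)F)[C:7](=[O:2])[C:3](=[O:1])[N:6]1C>>C/[C:4]([C:9](C(F)(F)F)=[C:7]=[O:2])=[N:6]\C.[C-:3]#[O+:1]`

Each of the two reactions drawn here, read from left to right, is a loss of carbon monoxide from a pyrrole-2,3-dione to an imidoylketene.

Both reactants share one core: a five-membered ring of four carbons and one nitrogen, with two adjacent carbonyl groups. In the acetyl member and the trifluoromethyl member alike, C4 and C9 are joined by a ring double bond, C4 carries a methyl group, and N6 carries a methyl group and is bonded to C4 and C3. C3 bears O1, C7 bears O2, and C3 is bonded to C7, which is in turn bonded to C9. In each member two bonds break, N6-C3 and C3-C7, and no bond forms between atoms that were apart. The ring opens, and C3 leaves with O1 as carbon monoxide. Among the bonds that remain, N6-C4 rises to a double bond, C7-C9 rises to a double bond, C3-O1 rises to a triple bond, and C9-C4 drops to a single bond. The one group that is changed stands on C9: an acetyl group in the acetyl member, a trifluoromethyl group in the trifluoromethyl member. C9 is an end of neither breaking bond; it is bonded to C7, an end of C3-C7, which places the group one atom further off from that bond. The products of each member are carbon monoxide and an open-chain imidoylketene that keeps the group on C9.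

No lower barrier is named where the two lie within 1.0 kcal/mol; a barrier means, for both members, the height above the reactant at its lowest located minimum; the kind of energy and the level stay the same throughout: electronic energy, at B3LYP-D3(BJ)/def2-SVP; each structure is the one optimised in the gas phase, with the solvent model added by a single-point calculation. The acetyl member's barrier stands at 50.4 kcal/mol and the trifluoromethyl member's at 48.4 kcal/mol in the gas phase: the two lie 2.0 kcal/mol apart, and the trifluoromethyl member has the lower barrier. The acetyl member comes to a barrier of 53.5 kcal/mol in a conductor-like polarizable continuum model of toluene, the trifluoromethyl member to one of 52.2 kcal/mol; the trifluoromethyl member's is the lower by 1.3 kcal/mol. From the gas phase to the conductor-like model of toluene the acetyl member's barrier moves by +3.1 kcal/mol and the trifluoromethyl member's by +3.8 kcal/mol; taken as the trifluoromethyl member's barrier less the acetyl member's, the gap is -2.0 kcal/mol in the gas phase and -1.3 kcal/mol in the conductor-like model of toluene, a move of 0.7 kcal/mol. With 218 pairs of 155 reactions of this class counted, a gap moves by 0.3 kcal/mol in the median where a barrier moves by 2.7 kcal/mol (sizes alone), and by 0.8 kcal/mol or less in eight pairs of ten; of the 152 pairs whose gap is called in the gas phase, the order in the conductor-like model of toluene is the same in 147, the reverse in none and too close to call in 5; this pair is among those counted. If a further pair of this class is in question, take the gap in the gas phase as the estimate of the gap in the conductor-like model of toluene, usually to within 0.8 kcal/mol; the barriers themselves move at least twice as far: 2.7 kcal/mol in the median against 0.3 kcal/mol; what is counted is what the change of medium does to a pair's gap, not the error of the continuum model. This pair's own move of the gap, 0.7 kcal/mol, lies within the 0.8 kcal/mol that covers eight cases of ten; the order of the two holds, with the trifluoromethyl member the lower in the gas phase as in the conductor-like model of toluene.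

How often such an estimate holds was counted on some computed cases of the class; for further cases it may hold less often.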